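The propyl member: `CCC[C:1]1=[C:2](C)[CH2:6][N:7]=[N:8][CH2:3]1>>CCC[C:1]([C:2](C)=[CH2:6])=[CH2:3].[N:7]#[N:8]`. The ethoxycarbonyl member: `CCOC(=O)[C:1]1=[C:2](C)[CH2:6][N:7]=[N:8][CH2:3]1>>CCOC(=O)[C:1]([C:2](C)=[CH2:6])=[CH2:3].[N:7]#[N:8]`. Taken from left to right as drawn, the one reaction is a retro-Diels-Alder loss of dinitrogen from a 3,6-dihydropyridazine to a diene and so is the other.

What the two members share is the ring on the left-hand side: six-membered, with two adjacent nitrogen atoms and a methyl group on one ring carbon. Running round it, the atoms are C1, C2, C6, N7, N8 and C3, with double bonds between C1 and C2 and between N7 and N8. On the right-hand side of each reaction stand two separate molecules: dinitrogen, made up of N7 and N8, and an open-chain diene with the carbon chain C3, C1, C2, C6. Two bonds are gone, C6-N7 and C3-N8, and the ring with them. C2-C6 rises to a double bond, and so does C1-C3. C1-C2 drops to a single bond. N7-N8 rises to a triple bond. The one group that is changed is the substituent on C1: a propyl group in the propyl member, an ethoxycarbonyl group in the ethoxycarbonyl member. It is attached through a carbon atom in each case, the end of the propyl chain or the carbonyl carbon. On the left-hand side, then, the group sits directly on an atom whose bonds change. On the right-hand side it stands on that same atom, C1, an inner carbon of the diene, bonded to C2 and C3.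

For both members the reaction energy is taken between the separate, relaxed molecules of the two sides, right-hand side less left-hand side; two reaction energies within 1.0 kcal/mol of each other are too close to call; otherwise the more negative one is named as the lower; only the medium changes; the reaction energies stay electronic and at B3LYP-D3(BJ)/def2-SVP; reactants and products keep their gas-phase structures, and the solvent model is applied to these in a single-point calculation. The propyl member's reaction energy in the gas phase amounts to -29.3 kcal/mol, the ethoxycarbonyl member's to -25.8 kcal/mol; the two differ by 3.5 kcal/mol, with the propyl member the lower. For the reaction energy in a conductor-like polarizable continuum model of acetonitrile the calculation returns -25.5 kcal/mol for the propyl member and -22.3 kcal/mol for the ethoxycarbonyl member: the propyl member is lower in reaction energy by 3.2 kcal/mol. The difference, the ethoxycarbonyl member's reaction energy less the propyl member's, is itself a reaction energy: that of a formal exchange, the ethoxycarbonyl member's reaction run forwards and the propyl member's run backwards. On going from the gas phase to the conductor-like model of acetonitrile the reaction energy of the propyl member shifts by +3.8 kcal/mol, the one of the ethoxycarbonyl member by +3.5 kcal/mol; the difference was +3.5 kcal/mol and becomes +3.2 kcal/mol: a change of 0.3 kcal/mol. For this class the count runs over 315 pairs, which draw on 253 reactions: this change of medium shifts a reaction energy by 3.2 kcal/mol and the difference within a pair by 0.4 kcal/mol, median sizes; in eight pairs out of ten the difference changes by at most 0.8 kcal/mol; of 240 pairs with a lower member in the gas phase, that member is still the lower in the conductor-like model of acetonitrile in 221, the other one in 1, and the call is too close in 18; that count includes this pair. If the pair is a new one of this class, carry the difference in the gas phase over unchanged; eight times out of ten the difference in the conductor-like model of acetonitrile lies within 0.8 kcal/mol of that; the ranking is kept in 221 of 240 ranked pairs; the 0.4 kcal/mol of a difference compares with 3.2 kcal/mol for a reaction energy on its own: at least double; the 0.8 kcal/mol reflects how the differences scatter, not how accurate the continuum model is. This pair's own difference changes by 0.3 kcal/mol between the two settings, within the rule's 0.8 kcal/mol; and the propyl member keeps the lower reaction energy from the gas phase to the conductor-like model of acetonitrile.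

How often such an estimate holds was counted on some computed cases of the class; for further cases it may hold less often.

The gas-phase reaction energies are better taken from ωB97M-V/def2-TZVP, which on the same geometries gives -35.1 kcal/mol for the propyl member and -31.8 kcal/mol for the ethoxycarbonyl member.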